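`C[C:7](CCC#N)([CH3:2])[N+:8](C)(C)[O-:5]`

Three bonds need attention here, H2-O5, H2-C2 and C7-N8, and the reaction as drawn carries the labels of their heavy atoms: `C[C:7](CCC#N)([CH3:2])[N+:8](C)(C)[O-:5]>>C[C:7](CCC#N)=[CH2:2].C[N:8](C)[OH:5]`. The step drawn here, read from left to right, is a Cope elimination. On the left stands one molecule, the amine oxide `C[C:7](CCC#N)([CH3:2])[N+:8](C)(C)[O-:5]`. N8 bears a formal positive charge and two methyl groups, and it is bonded to O5, which bears a formal negative charge; its fourth bond runs to C7. C7 holds no hydrogen: its other three partners are a methyl group, the methyl carbon C2, and a chain of two methylene groups that ends in a cyano group. C2 carries three hydrogens, and H2 is one of them. On the right stand two neutral molecules. One is the alkene `C[C:7](CCC#N)=[CH2:2]`, in which C2 is a terminal methylene carbon double-bonded to C7, and C7 also carries the methyl group and the chain with the cyano group. The other is the hydroxylamine `C[N:8](C)[OH:5]`, in which N8 bears two methyl groups and O5 bears the former H2. The new bond is H2-O5, made when H2 passes from C2 to O5. H2-C2 is lost in the same step, C7-N8 breaks, and C2-C7 rises to a double bond. By reaction energy is meant the difference between the separate, relaxed molecules of the two sides; one set of geometries, optimised at B3LYP-D3(BJ)/def2-SVP, serves both levels; the energies are electronic, in the gas phase. The reaction energy of this step is 5.6 kcal/mol at B3LYP-D3(BJ)/def2-SVP, 1.6 kcal/mol at B3LYP-D3(BJ)/def2-TZVP: a shift of -4.0 kcal/mol. In this class, with 81 steps counted, the same change of level shifts the reaction energy by -3.1 kcal/mol in the median, by -4.4 kcal/mol to -2.0 kcal/mol in eight of ten; not among those counted, this step lies inside that span. On a further step of the class, the estimate of the reaction energy at B3LYP-D3(BJ)/def2-TZVP is the value at B3LYP-D3(BJ)/def2-SVP less 3.1 kcal/mol, give or take 1.3 kcal/mol, as far as that span reaches from the median; such a margin covers the move from one level to the other and says nothing of the error left at the second. For this step the rule yields 5.6 kcal/mol less 3.1 kcal/mol, that is 2.5 kcal/mol; the value computed at B3LYP-D3(BJ)/def2-TZVP is 1.6 kcal/mol, a gap of 0.9 kcal/mol, inside the margin; taken over unchanged, the value at B3LYP-D3(BJ)/def2-SVP would lie 4.0 kcal/mol from the one at B3LYP-D3(BJ)/def2-TZVP.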